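`Cl[C:2]([CH:9]=[CH2:1])=[CH2:4].C/[CH:6]=[CH:7]/C=O`

You asked: when the group on C2 of a diene is changed, what happens to the barrier of its cycloaddition? Let us take this patiently, from the drawing to the numbers.

On the dienophile `C/[CH:6]=[CH:7]/C=O`, C7 bears a formyl group and C6 bears a methyl group. On the diene `Cl[C:2]([CH:9]=[CH2:1])=[CH2:4]`, the ends C1 and C4 are methylene carbons, and C2, bonded to C4, carries the chloro group. The reaction as drawn is `Cl[C:2]([CH:9]=[CH2:1])=[CH2:4].C/[CH:6]=[CH:7]/C=O>>C[C@@H:6]1[CH2:1][CH:9]=[C:2](Cl)[CH2:4][C@H:7]1C=O`. Two bonds form, C1-C6 and C4-C7. The reacting atoms form a ring of six atoms at the transition state. C1-C9 drops to a single bond, C2-C4 drops to a single bond, C6-C7 drops to a single bond, and C9-C2 rises to a double bond. The product `C[C@@H:6]1[CH2:1][CH:9]=[C:2](Cl)[CH2:4][C@H:7]1C=O` is a six-membered ring with a methyl group on C6, a formyl group on C7 and the chloro group on C2.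

The atom labels stay the same in every member. You can compare them position by position. What differs is the group on C2: the chloro group in `[CH2:1]=[CH:9][C:2](=[CH2:4])Cl`, the methoxy group in `[CH2:1]=[CH:9][C:2](=[CH2:4])OC`, the trifluoromethyl group in `[CH2:1]=[CH:9][C:2](=[CH2:4])C(F)(F)F` and the bromo group in `[CH2:1]=[CH:9][C:2](=[CH2:4])Br`. The chloro and bromo members share a halogen atom bonded directly to C2. The methoxy group is attached through oxygen, and the trifluoromethyl group through carbon. C2 itself forms no new bond. It is bonded to C4 and linked to C1 through C9.

Try ranking the four yourself from the drawings. A forecaster's ranking would run like this. From the structures alone the forecaster reasoned that the formyl group on C7 would leave the dienophile short of electrons and that the diene's power to push electrons toward it would settle the ranking. The forecaster expected that the methoxy group would push electrons into the diene through a lone pair on its oxygen and give the lowest barrier. It reasoned that the trifluoromethyl group would pull electrons out of the diene and give the highest barrier. The forecaster judged that the chloro and bromo members would fall in between, because each halogen would withdraw electrons and donate a little back. The forecaster thought that bromine would withdraw less than chlorine, and it expected that the bromo member would stand just below the chloro member.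

Now for numbers. Unless something else is named, an energy here is an electronic energy at ωB97M-V/def2-TZVP on geometries from B3LYP-D3(BJ)/def2-SVP in the gas phase and a barrier is counted from the separated molecules. The blind forecast that the barriers would rise in the order the methoxy member, the bromo member, the chloro member and the trifluoromethyl member does not hold: in rising order of the barrier in electronic energy above the separated molecules at ωB97M-V/def2-TZVP//B3LYP-D3(BJ)/def2-SVP in the gas phase: the trifluoromethyl member, 17.3 kcal/mol; the bromo member, 19.2 kcal/mol, and the chloro member, 19.6 kcal/mol, about the same; the methoxy member, 22.3 kcal/mol. Those values span a range of 5.0 kcal/mol between the lowest and the highest value of the barrier in electronic energy above the separated molecules at ωB97M-V/def2-TZVP//B3LYP-D3(BJ)/def2-SVP in the gas phase in the series.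

Next comes the distance C1-C6. The optimised structures have C1-C6 at 2.08 Å at the transition state of the chloro member and C1-C6 at 2.01 Å at the transition state of the methoxy member. Beside them stand C1-C6 at 2.12 Å at the transition state of the trifluoromethyl member and C1-C6 at 2.09 Å at the transition state of the bromo member. Does that distance go along with the barrier here?

Among the four members, in every pair that differs in both, the lower barrier in electronic energy above the separated molecules at ωB97M-V/def2-TZVP//B3LYP-D3(BJ)/def2-SVP in the gas phase goes with the longer C1-C6 distance at the transition state; in one further pair the barrier differs though that distance does not.

Now bond orders and charges. Charges are IAO charges and bond orders are Wiberg bond orders in the IAO basis, at B3LYP-D3(BJ)/def2-SVP. How far has each new bond come? In rising order of the share of its change in bond order that C1-C6 has made at the transition state: the trifluoromethyl member, 42%, and the bromo member, 44%, and the chloro member, 44%, about the same; the methoxy member, 50%. Turn to the partner bond. C4-C7 stands at 27% of its change in bond order at the transition state of the methoxy member, and at the transition state of the methoxy member, C1-C6 is further along than C4-C7. C4-C7 stands at 28% of its change in bond order at the transition state of the chloro member, and at the transition state of the chloro member, C4-C7 is less advanced than C1-C6. C4-C7 stands at 28% of its change in bond order at the transition state of the bromo member, and at the transition state of the bromo member, C4-C7 is less advanced than C1-C6. For the remaining member, C4-C7 stands at 28% of its change in bond order at the transition state of the trifluoromethyl member. The transition state is early in all four members.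

Start the charges with the end of the diene two bonds away from C2. There the calculation has a charge of -0.24 e on C1 at the transition state of the chloro member and a charge of -0.24 e on C1 at the transition state of the methoxy member. Alongside stand a charge of -0.24 e on C1 at the transition state of the trifluoromethyl member and a charge of -0.24 e on C1 at the transition state of the bromo member. The carbon bonded to C2 is C4. Here the structures carry a charge of -0.27 e on C4 at the transition state of the chloro member and a charge of -0.33 e on C4 at the transition state of the methoxy member. The two remaining members show a charge of -0.24 e on C4 at the transition state of the trifluoromethyl member and a charge of -0.26 e on C4 at the transition state of the bromo member. Does that charge go along with the barrier here?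

Among the four members, in every pair that differs in both, the lower barrier in electronic energy above the separated molecules at ωB97M-V/def2-TZVP//B3LYP-D3(BJ)/def2-SVP in the gas phase goes with the less negative charge on C4 at the transition state; in one further pair the barrier differs though that charge does not.

Now the reaction energies. Closing the ring gives a reaction energy of -43.7 kcal/mol in electronic energy between the separate, relaxed molecules of the two sides at ωB97M-V/def2-TZVP//B3LYP-D3(BJ)/def2-SVP in the gas phase for the chloro member. Next stands a reaction energy of -42.4 kcal/mol in electronic energy between the separate, relaxed molecules of the two sides at ωB97M-V/def2-TZVP//B3LYP-D3(BJ)/def2-SVP in the gas phase for the methoxy member. Then comes a reaction energy of -46.0 kcal/mol in electronic energy between the separate, relaxed molecules of the two sides at ωB97M-V/def2-TZVP//B3LYP-D3(BJ)/def2-SVP in the gas phase for the trifluoromethyl member. And there is a reaction energy of -43.1 kcal/mol in electronic energy between the separate, relaxed molecules of the two sides at ωB97M-V/def2-TZVP//B3LYP-D3(BJ)/def2-SVP in the gas phase for the bromo member. Does the reaction energy go along with the barrier here?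

Among the four members, in every pair that differs in both, the lower barrier in electronic energy above the separated molecules at ωB97M-V/def2-TZVP//B3LYP-D3(BJ)/def2-SVP in the gas phase goes with the lower reaction energy between the separate, relaxed molecules of the two sides; in one further pair the barrier differs though the reaction energy does not.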